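`CC(C)(C)[C:1]1=[CH:8][CH2:9]C[CH2:7]1`

What sits on the atoms that react? The reactant is a five-membered ring with a tert-butyl group on it. The tert-butyl group stands on C1, which carries no hydrogen. C1 is doubly bonded to C8, and C8 bears one hydrogen. C7, the other ring neighbour of C1, bears H7 and one further hydrogen. C9, the ring neighbour of C8, bears H9 and one further hydrogen. A methylene carbon without a label links C9 and C7. So each end of the C1-C8 double bond has a neighbour that carries a named hydrogen.

Which bonds does the drawing change? The whole step, with its labels, is `CC(C)(C)[C:1]1=[CH:8][CH2:9]C[CH2:7]1>>CC(C)(C)[C:1]1=[CH:7]C[CH:9]=[CH:8]1.[H][H]`. As drawn, from left to right, this step is a loss of dihydrogen from a five-membered ring (a 1,4-elimination across the ring). H9-H7 forms, and H9-C9 and C7-H7 break. C9-C8 rises to a double bond, C1-C7 rises to a double bond, and C8-C1 drops to a single bond.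

How many stages should the path have? The forecaster reasoned that six electrons would move in a closed loop. It concluded that the step would be one allowed event, with a single transition state and no intermediate.

What should the barrier depend on? The forecaster reasoned that both carbon-hydrogen bonds would have to be largely broken before the hydrogen-hydrogen bond could compensate. It expected the products to lie above the reactant as well. The forecaster judged the height of the barrier from these two costs.

Where should the transition state sit? The forecaster argued that a strongly uphill step should have a transition state resembling the products. It expected a late transition state, with both carbon-hydrogen bonds stretched and the hydrogen-hydrogen distance already short.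

Which change should come earlier? The forecaster noted that C7 stands next to the carbon bearing the tert-butyl group. It reasoned that stretching C7-H7 would build the more substituted double bond between C1 and C7. It expected C7-H7 to change before H9-H7, with the hydrogen-hydrogen bond forming last.

Now the path itself, with its terms fixed. Unless something else is named, an energy here is an electronic energy at B3LYP-D3(BJ)/def2-SVP in the gas phase, and a barrier is counted from the minimum at the reactant end of the path. By bond order is meant the Wiberg bond order in the IAO basis.

What do the two hydrogens look like near the start of the stretch? The things to look at are the gap between H9 and H7 and the two bonds that hold these atoms to C9 and C7. At 6% of the stretch of the path in which the bonds change the electronic energy at B3LYP-D3(BJ)/def2-SVP in the gas phase is 29.0 kcal/mol above the minimum at the reactant end of the path, with H9-H7 at 1.54 Å (bond order 0.05), H9-C9 at 1.22 Å (0.86), C7-H7 at 1.21 Å (0.86).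

Does the path pause anywhere on its way? The blind forecast that the path would run in one stage holds: the path has a single stage.

How high is the pass? The calculation finds a 60.9 kcal/mol barrier in electronic energy above the minimum at the reactant end of the path at B3LYP-D3(BJ)/def2-SVP in the gas phase. Beside it stands a 64.8 kcal/mol barrier in electronic energy above the minimum at the reactant end of the path at ωB97M-V/def2-TZVP//B3LYP-D3(BJ)/def2-SVP in the gas phase. The blind forecast of 70.0 kcal/mol for the barrier in electronic energy above the minimum at the reactant end of the path at B3LYP-D3(BJ)/def2-SVP in the gas phase was 9.1 kcal/mol too high.

Where on the path does the pass lie? The transition state lies at 41% of the stretch of the path in which the bonds change. The blind forecast that the transition state would be late does not hold: judged by how far the bond changes have come, the transition state is central.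

Do the two carbon-hydrogen bonds change together or one after the other? Along the path H9-C9 and C7-H7 change together. H9-C9 and C7-H7 are about equally far along at the transition state. Taken bond by bond, H9-C9 is half changed at 36% of the stretch of the path in which the bonds change, and C7-H7 is half changed at 37% of that stretch. The new bond between the two hydrogens has its own mark on the path: H9-H7 is half changed at 41% of that stretch. On the sequence: the blind forecast that C7-H7 would change before H9-H7 along the path stays open: the calculation does not settle it.

What is left of the old bonds beyond the pass? The place to look is again the pair H9 and H7, with its distances to C9 and C7. At 73% of the stretch of the path in which the bonds change the electronic energy at B3LYP-D3(BJ)/def2-SVP in the gas phase is 52.0 kcal/mol above the minimum at the reactant end of the path, with H9-H7 at 0.79 Å (bond order 0.84), H9-C9 at 1.93 Å (0.10), C7-H7 at 1.92 Å (0.11).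

At 73% of that stretch the path is not yet at its end: the energy there lies 21.0 kcal/mol above the minimum at the product end of the path. Overall the step has a reaction energy of 31.0 kcal/mol in electronic energy between the minima at the two ends of the path at B3LYP-D3(BJ)/def2-SVP in the gas phase.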